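Notes to self on a methyl shift that splits a molecule in two. What the forecaster could see: the drawn structures, the bonds that change, and what was asked. What it could not see: any number of the calculation.

The reaction as drawn is `[H]/N=[N:9]/[C:3](N)(N)[C:8](=C)[CH3:2]>>C=[C:8]=[C:3](N)N.[H]/N=[N:9]/[CH3:2]`. In the reactant `[H]/N=[N:9]/[C:3](N)(N)[C:8](=C)[CH3:2]`, C3 carries two amino groups, the diazene nitrogen N9 and the vinylic carbon C8. C8 in turn carries the methyl carbon C2. On the product side there are two molecules, `C=[C:8]=[C:3](N)N` and `[H]/N=[N:9]/[CH3:2]`. Setting the pictures side by side: C2-N9 forms, C2-C8 breaks, C3-N9 breaks, and C3-C8 rises to a double bond. The reacting atoms C2, C8, C3 and N9 form a ring of four atoms at the saddle point.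

Now the forecast. The forecaster reasoned that moving a saturated methyl group within a four-centre arrangement means breaking a strong carbon-carbon bond with poor orbital overlap. It thought the methyl carbon would have to bridge two partners at once, and it expected a very high barrier for a step of this kind. The forecaster argued that the two amino groups on C3 should stabilise positive charge there, so that the C3-N9 bond could ionise readily. It reasoned that the lone pair on N9 could then attack the methyl carbon, and it expected these features to bring its barrier estimate down somewhat. For the geometry, the forecaster pictured the migrating methyl well away from both partners. It expected C2-C8 to be clearly stretched beyond a normal single bond, and it expected C2-N9 to be well short of a finished single bond. The forecaster judged that a largely broken C3-N9, a heavily stretched C2-C8 and an energy-costing reaction should make the transition state late.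

Bond orders (Wiberg, IAO basis) and IAO charges are ours, at B3LYP-D3(BJ)/def2-SVP on the geometries of the RGD1 data set. The saddle point and the energies are that set's own: electronic energies at B3LYP-D3/TZVP in the gas phase, each side as the set optimised it, each molecule on its own. The set assigned the saddle point to this reaction with a trained classifier, and it reports no path followed from it at a DFT level.

Geometry comes before energies. For the new bond to the methyl carbon, the optimised saddle point has C2-N9 at 1.90 Å at the transition state. On that distance: the forecast of 2.05 Å for C2-N9 is 0.15 Å longer than the calculated value and counts as a hit. The bond that the methyl carbon gives up appears as C2-C8 at 2.25 Å. The forecast of 2.10 Å for C2-C8 is 0.15 Å shorter than the calculated value and counts as a hit. The third changing bond of the ring shows up as C3-N9 at 1.74 Å.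

Next, how far each bond has come in bond order. For the two bonds at the methyl carbon: C2-N9 stands at 54% of its change in bond order, and C2-C8 stands at 67% of its change in bond order. For the bond between C3 and the diazene nitrogen: C3-N9 stands at 34% of its change in bond order. That is less far along than the largely broken bond the forecaster expected. Set against the carbon-carbon bond, at the transition state, C2-C8 is further along than C3-N9, and at the transition state, C3-N9 is less advanced than C2-N9. Averaging the shares, the three forming and breaking bonds have made 52% of their change in bond order on average at the transition state. As to where the saddle point sits between the two sides, the blind forecast that the transition state would be late does not hold: the transition state is central.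

Energies close the notes. Between reactant and products the calculation finds a reaction energy that comes to 34.7 kcal/mol. For the way back there is a 59.1 kcal/mol reverse barrier above the separate products. The forward climb comes out as a barrier above the reactant that comes to 93.9 kcal/mol. Concerning that height, the blind forecast of 88.0 kcal/mol for the barrier lies 5.9 kcal/mol under the calculated value.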